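What barrier does the step `C[C:8](C[CH:9]=[C:1](N)N)=[O:7]>>C[C:8]12C[CH:9]1[C:1](N)(N)[O:7]2` have in two kinds of calculation on one set of geometries, and what allowance does that give for a next step of its class? C8-C9 and C1-O7 have to be made, while C1-C9 and C8-O7 each drop to a single bond. The steps of one class all share one pattern of changing bonds between the same elements; in this step a carbon-carbon bond forms, a carbon-oxygen bond forms, a carbon-carbon double bond becomes a single bond and a carbon-oxygen double bond becomes a single bond; the members are steps that start from one molecule, taken from a public data set and computed anew. Of a structure only the changing bonds, and which of them have an atom in common, decide on membership; 9 non-hydrogen atoms is the largest member's size. The reactant is an open-chain ketone. C8 is its carbonyl carbon, double-bonded to O7 and carrying a methyl group and a methylene group. That methylene group links C8 to C9, a carbon with one hydrogen, and C9 is joined by a double bond to C1. C1 bears two amino groups. All four reacting atoms stand in this one molecule, so the step has no second partner. At the saddle point C1, C9, C8 and O7 form a ring of four atoms. In the product, C8-C9 closes a three-membered ring with the methylene carbon, and C1-O7 closes a four-membered ring through C1, O7, C8 and C9; the two rings share the C8-C9 bond. C8 now bears four single bonds, to O7, C9, the methyl group and the methylene group, and C1 bears O7, C9 and the two amino groups. Barriers from the minimum at the reactant end of the path, in electronic energy, in the gas phase, on geometries optimised at B3LYP-D3(BJ)/def2-SVP. This step's barrier reads 49.3 kcal/mol at B3LYP/def2-SVP and 48.9 kcal/mol at B3LYP-D3(BJ)/def2-SVP, a move by -0.4 kcal/mol. Its class, 118 steps computed alike, has a median of -0.4 kcal/mol for that change, with eight of ten from -0.9 kcal/mol to +0.4 kcal/mol: this step lies inside that span. The class's median move is small, -0.4 kcal/mol, so it is the allowance that counts; take the barrier at B3LYP/def2-SVP of a next step computed alike and add the median of its class; the barrier at B3LYP-D3(BJ)/def2-SVP should lie within 0.8 kcal/mol of that: in the class itself that held for eight of ten or more of the steps. With nothing added this step's barriers at B3LYP/def2-SVP and at B3LYP-D3(BJ)/def2-SVP lie 0.4 kcal/mol apart; the class's median added gives a sum of 48.9 kcal/mol, 0.0 kcal/mol away: within the allowance. This step is itself among the 118 steps counted.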